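What does it take to carry one hydrogen across a single bond?

The step as drawn is `CC(C)CC[S@@H+:1][Si-:8](C)C>>CC(C)CC[S:1][SiH:8](C)C`.

As drawn, from left to right, this step is a shift of a hydrogen from sulfur to silicon in the Lewis adduct of a silylene with a single thiol molecule, the second half of the insertion into the S-H bond, computed in the gas phase.

Read the left side atom by atom. S1 bears a positive formal charge and holds H1, the branched alkyl chain and Si8. Si8 bears a negative formal charge and holds two methyl groups. On the right both formal charges are gone, and the former H1 is bonded to Si8. One bond forms, Si8-H1, and one breaks, S1-H1. The chain and the two methyl groups keep their bonds in the drawing, and the two heavy atoms stay joined on both sides.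

How long are the two bonds to H1 at the saddle point? The path opens with an S1-H1 distance of 1.35 Å at the reactant end of the path. Its other end has an Si8-H1 distance of 1.50 Å at the product end of the path. Between these two ends, the saddle point has lengths of 1.70 Å for Si8-H1 and 1.60 Å for S1-H1 at the transition state.

How far has each bond come at that point, and where does it lie between reactant and product? By bond order is meant the Wiberg bond order in the IAO basis, by charge the IAO charge, at B3LYP-D3(BJ)/def2-SVP. The structure has Si8-H1 with a bond order of 0.49 at the transition state and S1-H1 with a bond order of 0.47. Si8-H1 has made 55% of its change in bond order, and S1-H1 has made 53% of its change in bond order. Si8-H1 and S1-H1 are about equally far along at the transition state, and the saddle point is central. Along the whole route, along the path the bonds change in one stage.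

The drawing puts opposite formal charges on S1 and Si8. Which charges does the calculation put on these atoms, and where do the electrons go as H1 moves between them? The path opens with 0.28 e on Si8 at the reactant end of the path and 0.15 e on S1. The saddle point has 0.51 e on Si8 at the transition state and -0.08 e on S1.

That leaves the energy: how high is the barrier, and where does the step end? Unless something else is named, an energy here is an electronic energy at ωB97M-V/def2-TZVP on geometries from B3LYP-D3(BJ)/def2-SVP in the gas phase and a barrier is counted from the reactant at its lowest located minimum. The calculation gives a barrier of 13.8 kcal/mol at ωB97M-V/def2-TZVP//B3LYP-D3(BJ)/def2-SVP in the gas phase, in electronic energy, above the reactant at its lowest located minimum. The step closes with a -54.1 kcal/mol reaction energy at ωB97M-V/def2-TZVP//B3LYP-D3(BJ)/def2-SVP in the gas phase, in electronic energy, between the reactant and the product, each at its lowest located minimum.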